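`COc1cc[c:8](-[c:1]2[n:3][o:5][c:9](=O)[o:6]2)cc1>>COc1cc[c:8]([N:3]=[C:1]=[O:6])cc1.O=[C:9]=[O:5]`

`COc1cccc[c:8]1-[c:1]1[n:3][o:5][c:9](=O)[o:6]1>>COc1cccc[c:8]1[N:3]=[C:1]=[O:6].O=[C:9]=[O:5]`

The two reactions shown share their class: either one, taken from left to right as drawn, is a loss of carbon dioxide from a dioxazolone to an isocyanate (the Lossen type).

Both reactions make and break the same bonds between the same labelled atoms. The left-hand side of each holds one molecule, a benzene ring with a methoxy group and, on its carbon C8, a five-membered dioxazolone ring attached through C1. That heterocycle runs from C1 through N3, O5, C9 and O6 back to C1. The right-hand side of each holds two molecules: an aryl isocyanate, with the atoms C8, N3, C1 and O6 in a chain, and carbon dioxide, which contains C9 and O5. The bond C8-N3 forms, while C8-C1, N3-O5 and C9-O6 break, so the ring is gone. C1-O6 rises to a double bond, and O5-C9 rises to a double bond. The one change from member to member is the place of the methoxy group on the benzene ring. In the 4-methoxyphenyl member, it stands on the ring carbon opposite C8 on both sides, further off from the atoms whose bonds change. In the 2-methoxyphenyl member, it stands on a ring carbon bonded directly to C8 on both sides, next to an atom whose bonds change.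

Both reaction energies are defined alike: the difference between the separate, relaxed molecules of the two sides, with the left-hand side subtracted; the structures of reactants and products were optimised once, at B3LYP-D3(BJ)/def2-SVP, and their harmonic frequencies come from that level too; lower means further towards the negative; at 1.0 kcal/mol or less apart, two reaction energies are too close to call; what is compared throughout is the reaction energy at B3LYP-D3(BJ)/def2-SVP in the gas phase; the conditions behind a free energy are an ideal gas at 1 atm for each molecule, and 298.15 K; both reactions split one molecule into two; the entropy gained with the new free motion enters only the free energy, with a minus sign.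

The 4-methoxyphenyl member's reaction energy in electronic energy amounts to -38.9 kcal/mol, the 2-methoxyphenyl member's to -44.1 kcal/mol; the two differ by 5.2 kcal/mol, with the 2-methoxyphenyl member the lower.

For the reaction energy in free energy the calculation returns -53.2 kcal/mol for the 4-methoxyphenyl member and -57.8 kcal/mol for the 2-methoxyphenyl member; the two differ by 4.6 kcal/mol, with the 2-methoxyphenyl member the lower.

Run the 2-methoxyphenyl member's reaction forwards and the 4-methoxyphenyl member's backwards, on paper: the energy of that exchange is the 2-methoxyphenyl member's reaction energy less the 4-methoxyphenyl member's.

On going from electronic energy to free energy the reaction energy of the 4-methoxyphenyl member shifts by -14.3 kcal/mol, the one of the 2-methoxyphenyl member by -13.7 kcal/mol; the difference reads -5.2 kcal/mol in electronic energy and -4.6 kcal/mol in free energy and so changes by 0.6 kcal/mol.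

The count for this class covers 269 pairs built from 190 reactions: 0.3 kcal/mol is the median size of a difference's change, 14.1 kcal/mol that of a reaction energy's shift; in eight pairs out of ten the change is 0.6 kcal/mol or less; of 104 pairs with a lower member in electronic energy, that member is still the lower in free energy in 93, the other one in none, and the call is too close in 11; this pair is part of that count.

Looking ahead to the next pair of this class, the difference in free energy can be put equal to the one in electronic energy, a rule that is off by 0.6 kcal/mol or less eight times out of ten; the lower member stays the lower in 93 of 104 pairs that can be ranked; one reaction energy alone shifts by 14.1 kcal/mol in the median, at least double the 0.3 kcal/mol of a difference; what is measured is the change of the kind of energy, not the error of the harmonic treatment.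

In this pair the difference changes by 0.6 kcal/mol, within the rule's 0.6 kcal/mol; in electronic energy as in free energy, the lower reaction energy belongs to the 2-methoxyphenyl member.

How often such an estimate holds was counted on some computed cases of the class; for further cases it may hold less often.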